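Groups first, in `[H]/N=C(/C)[C:2]1(N)[CH2:1][O:7][CH2:8]1>>[H]/N=C(/C)[C:2](N)=[CH2:8].[O:7]=[CH2:1]`: C2 of the four-membered ring bears an amino group and an imine carbon, and that imine carbon carries a methyl group, with one hydrogen on the imine nitrogen. The steps of one class all share one pattern of changing bonds between the same elements; in this step a carbon-carbon bond breaks, a carbon-oxygen bond breaks, a carbon-carbon single bond becomes a double bond and a carbon-oxygen single bond becomes a double bond; the members are steps that start from one molecule, taken from two public data sets and computed anew. The sorting looks at the changing bonds and at which of them share an atom, at nothing beyond in the molecule; the members hold up to 9 non-hydrogen atoms. The reactant `[H]/N=C(/C)[C:2]1(N)[CH2:1][O:7][CH2:8]1` is an oxetane with both substituents on one carbon. Its ring holds C2, C1, O7 and C8: O7 sits between the two methylene carbons C1 and C8, and each of those is also bonded to C2. C2 has no hydrogen, and O7 carries nothing beyond its two ring bonds. C2-C1 breaks and C8-O7 breaks, in the same step. C2-C8 rises to a double bond and C1-O7 rises to a double bond. The two bonds that break lie opposite each other in the ring, and the other two ring bonds are the ones that become double. One fragment is `[CH2:1]=[O:7]`, formaldehyde, built from C1 and O7, with O7 now a carbonyl oxygen. The other is `[H]/N=C(/C)[C:2](=[CH2:8])N`, an enamine: C2 now bears the amino group, the imine carbon and a double bond to C8, and C8 ends as a terminal methylene. The geometries come from B3LYP-D3(BJ)/def2-SVP; the barriers, electronic energies in the gas phase, count from the minimum at the reactant end of the path. From M06-2X/def2-TZVP to ωB97M-V/def2-TZVP this step's barrier goes from 68.8 kcal/mol to 67.8 kcal/mol: by -1.0 kcal/mol. In its class, 99 steps computed alike, the same change comes to -0.9 kcal/mol in the median and to between -1.5 kcal/mol and +0.7 kcal/mol in eight of ten: this step lies inside that span. A median move of -0.9 kcal/mol is less than the scatter around it: the allowance counts for more than the median; the barrier at ωB97M-V/def2-TZVP of a next step computed alike is estimated by its barrier at M06-2X/def2-TZVP with the class's median added, give or take 1.6 kcal/mol: of the steps counted, eight of ten or more bear that out. Left as it stands, this step's 68.8 kcal/mol at M06-2X/def2-TZVP lies 1.0 kcal/mol from its barrier at ωB97M-V/def2-TZVP; once the median is added the distance is 0.1 kcal/mol (the sum: 67.9 kcal/mol): within the allowance. This step is one of the 99 steps counted.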